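`Cc1cc(-c2c[s:8][c:9]([NH:6][C:10]([C@@H:1](N)[NH:5]CC(O)=[O:2])=[O:4])[n:7]2)c(C)n1C`

Around C10-N6, the carbonyl side gives O4 on C10 and then C1, a carbon holding an amino group and a secondary amine nitrogen with H5. That amine nitrogen runs on through a methylene group to a carboxylic acid, whose carbonyl oxygen is O2. The nitrogen side gives H6 on N6 and then C9, which belongs to a thiazole ring, with S8 and N7 both bonded to C9. The far end of that ring carries a trimethylpyrrole. Here is the whole molecule: `Cc1cc(-c2c[s:8][c:9]([NH:6][C:10]([C@@H:1](N)[NH:5]CC(O)=[O:2])=[O:4])[n:7]2)c(C)n1C`

The motion is a rotation around the bond from carbon to nitrogen in an N-aryl amide. At the start H6 stands on the side of O4, and at the end C9 does. Both energies and geometries stem from the neural network potential OrbMol v2.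

The forecaster read C10-N6 as the partial double bond of a secondary amide whose nitrogen carried an electron-poor ring. It took the start for the less favoured arrangement, with C9 on the same side as the crowded carbon C1, and the end for the usual one. It judged the end clearly lower: the crowding between ring and C1 went away, O4 could touch S8 with the ring lying in the amide plane, and H6 could reach the amine nitrogens on C1. It allowed the start a little recovery through a hydrogen bond from H5 to N7, but did not think this cancelled the advantage. For the barrier it reasoned that twisting the amide broke the conjugation between nitrogen and carbonyl, while the ring already competed for the lone pair and the start sat high and somewhat strained, which put the climb well under that of an ordinary amide. At the saddle point it pictured the lone pair out of conjugation and C10-N6 stretched almost to a single bond between an acyl carbon and a nitrogen.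

Now the calculation. Gas-phase electronic energy is meant, counted from the starting minimum. How far up does the path go? It reaches a saddle point 15.0 kcal/mol above the start. The barrier is that of a single initial conformer. On the barrier the forecaster gave 13.0 kcal/mol, which is 2.0 kcal/mol too low. The end lies 4.4 kcal/mol below the start. The guess for the end minus the start, -5.0 kcal/mol, turned out 0.6 kcal/mol too low. The profile also carries a barrier of 19.4 kcal/mol for the way back.

Bond lengths come next. C10-N6 comes to 1.45 Å at the saddle point, against 1.38 Å at the start and 1.36 Å at the end. The guess for the axis at the saddle point, 1.44 Å, came out 0.01 Å too short. C10-O4 is 1.19 Å at the transition state, against 1.21 Å at the start and 1.21 Å at the end. C10-C1 runs from 1.54 Å at the start to 1.53 Å at the saddle point and to 1.54 Å at the end. At the start the total of the bond angles around N6 is 360°, at the transition state about 350°, at the end 360°. Only one of the two ways over the top was calculated.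

Then the torsions, which give the sense of the turn. The dihedral angle O4-C10-N6-H6 runs from about 0° at the start to 83° in the transition state and to about 175° at the end. At the saddle point the torsion O4-C10-N6-C9 comes to -62°; it is about -175° at the start and about 0° at the end. At the transition state H6 and C9 straddle the carbonyl plane and lean toward O4. C9-N6 turns as well on the way. The twist about C9-N6 (zero when flat) goes from about 70° at the start to about 40° at the saddle point and to about 0° at the end.

Last, the contacts between the amide, the acid arm and the thiazole ring. At the start H6···O2 is 5.3 Å, at the transition state 4.0 Å, at the end 2.2 Å. H5···N7 is 2.1 Å at the start, 2.3 Å at the transition state and 4.3 Å at the end. The potential approximates ωB97M-V/def2-TZVPD.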